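Start at the reactant end of the path, with the two partners as drawn on the left of this scheme: `COC(=O)C[N+:9](=[CH2:6])[O-:1].C[Se][CH:7]=[CH2:5]>>COC(=O)C[N:9]1[CH2:6][C@H:7]([Se]C)[CH2:5][O:1]1`. No new bond exists yet.

One partner, `[CH2:6]=[N+:9]([O-:1])CC(=O)OC`, has a nitrogen, N9, with a formal positive charge. N9 is double-bonded to the methylene carbon C6 and single-bonded to O1, which carries the formal negative charge. The third substituent on N9 is a methylene group that leads to the ester group. The other partner, `[CH2:5]=[CH:7][Se]C`, has its double bond between C7 and C5. C7 carries the methylseleno group, and C5 is the methylene end.

As drawn, from left to right, this step is a 1,3-dipolar cycloaddition of a nitrone to an alkene.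

The product, `COC(=O)C[N:9]1[CH2:6][C@H:7]([Se]C)[CH2:5][O:1]1`, holds a ring of five atoms. Going round it from N9 one meets C6, C7, C5 and O1, and O1 is bonded back to N9. The methylseleno group stays on C7, and the ester arm stays on N9.

Reading the two sides against each other, C6-C7 forms, and O1-C5 forms. C6-N9 drops to a single bond, and C7-C5 drops to a single bond. The methylseleno group is the reference group for the shape of the transition state on this path, which is endo.

What I want to know is how high the step goes and where its top lies. Two conventions first. Unless something else is named, an energy here is an electronic energy at B3LYP-D3(BJ)/def2-SVP in the gas phase and a barrier is counted from the complex of the two partners. The charges are IAO charges and the bond orders are of Wiberg's kind, in the IAO basis.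

How far apart are C6 and C7, and O1 and C5, at the opening point of the stretch? 2% of the way along the stretch of the path in which the bonds change, the electronic energy at B3LYP-D3(BJ)/def2-SVP in the gas phase lies 2.3 kcal/mol above the complex of the two partners; C6-C7 measures 2.74 Å (bond order 0.07), O1-C5 measures 2.51 Å (0.09).

C6, C7, C5 and O1 are the atoms to keep an eye on from here.

Where on this stretch does the transition state lie? The transition state comes at 48% of the stretch of the path in which the bonds change. How far have the bond changes come by then? Judged by how far the bond changes have come at the transition state, 37% on average (under 40% early, over 60% late), the transition state is early; the per cent of the stretch says where it lies on the way, which is another measure. Along the path the bonds change in one stage.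

How high does the transition state stand? The calculation gives a barrier of 9.4 kcal/mol at B3LYP-D3(BJ)/def2-SVP in the gas phase, in electronic energy, above the complex of the two partners. Right beside it stands a barrier of 12.4 kcal/mol at ωB97M-V/def2-TZVP//B3LYP-D3(BJ)/def2-SVP in the gas phase, in electronic energy, above the complex of the two partners.

How long are C6-C7 and O1-C5 at the next point along? 49% of the way along the stretch of the path in which the bonds change, the electronic energy at B3LYP-D3(BJ)/def2-SVP in the gas phase lies 9.3 kcal/mol above the complex of the two partners; C6-C7 measures 2.18 Å (bond order 0.40), O1-C5 measures 2.08 Å (0.38).

The path goes on beyond the point at 49% of that stretch: the energy there is still 37.2 kcal/mol above the minimum at the product end of the path. The step as a whole comes with a -27.9 kcal/mol reaction energy at B3LYP-D3(BJ)/def2-SVP in the gas phase, in electronic energy, between the minima at the two ends of the path.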